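The ring of atoms in which the bonds change has five members at the transition state of `CC/[C:5](C)=[S+:6]/[O-:8].c1coc([C:2]#[CH:4])n1>>CC[C@:5]1(C)[S:6][O:8][C:2](c2ncco2)=[CH:4]1`: C5, S6 and O8 from one partner, C2 and C4 from the other.

What does the sulfur partner bring? In `CC/[C:5](C)=[S+:6]/[O-:8]` the three atoms C5, S6 and O8 form a chain. C5 carries a methyl and an ethyl group and is double-bonded to S6. S6 bears a positive formal charge and is single-bonded to O8, which bears a negative formal charge. The two ends of this chain, C5 and O8, are the atoms that take up new bonds.

What does the other partner bring? `[CH:4]#[C:2]c1ncco1` is a terminal alkyne. C4 carries the hydrogen. C2 carries an oxazole ring, joined through the ring carbon that stands between its oxygen and its nitrogen. That ring is the same on both sides of the reaction as drawn.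

Which atom meets which? The product is `CC[C@@:5]1(C)[CH:4]=[C:2](c2ncco2)[O:8][S:6]1`. C5-C4 forms between the terminal alkyne carbon and the carbon with the methyl and ethyl groups. O8-C2 forms between the oxygen and the carbon with the oxazole ring. Both bonds belong to this one step.

What becomes of the multiple bonds? C5-S6 drops to a single bond, and C4-C2 drops to a double bond. In the product as drawn, C5 carries four different neighbours: the methyl group, the ethyl group, S6 and C4. It is a stereocentre. The formal charges on S6 and O8 are gone from the drawing.

How high is this step?

No structure was relaxed in a solvent: each number there rests on single points at the gas-phase geometries and is set against the gas phase; energies are electronic, at B3LYP-D3(BJ)/def2-SVP, the barrier counted from the complex of the two partners; 0.5 kcal/mol or less counts as about the same. The calculation gives this step a barrier of 21.2 kcal/mol in the gas phase. The conductor-like model lowers the barrier by 0.9 kcal/mol in acetonitrile and lowers it by 0.4 kcal/mol in toluene: the second counts as about the same as in the gas phase. SMD lowers the barrier by 1.3 kcal/mol in acetonitrile and lowers it by 0.5 kcal/mol in toluene: the second counts as about the same as in the gas phase. Which of the two continuum models is used, the conductor-like one or SMD, moves the barrier by no more than 0.5 kcal/mol for either solvent.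

By charge is meant the IAO charge. The labelled atoms are C5, the carbon with the methyl and ethyl groups, S6 and O8 of the sulfur partner, and the alkyne carbons C2 and C4; at them C5-C4 and O8-C2 form, C5-S6 drops to a single bond and C4-C2 drops to a double bond. At the transition state the labelled atoms bear 0.32 e less charge, signs aside, than at the reactant end of the path. Take 100 steps computed alike whose labelled atoms bear over 0.10 e less charge, signs aside, at the transition state: acetonitrile in the conductor-like model lowers the barrier in 31 of them, leaves it about the same in 36 and raises it in 33; this step is among the 31 with the lower barrier; in SMD acetonitrile lowers this step's barrier. On the same geometries the more reliable ωB97M-V/def2-TZVP gives this step a gas-phase barrier of 28.8 kcal/mol.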